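How high is the barrier of `Fc1ccccc1[C:7]#[N+:6][S-:4].C/[CH:1]=[CH:3]\C=O>>C[C@@H:1]1[S:4][N:6]=[C:7](c2ccccc2F)[C@@H:3]1C=O`, and how much does that number depend on the level of theory?

Start with the bonds. Two bonds form, C7-C3 and S4-C1. C3-C1, drawn double, drops to a single bond, and C7-N6, drawn triple, drops to a double bond. Walk round the product and you pass S4, N6, C7, C3 and C1, so a five-membered ring closes. In that ring, C7 carries the fluorophenyl group, C3 the aldehyde group and C1 the methyl group. The positive charge on N6 and the negative charge on S4 are gone in the product, which is drawn neutral.

The step drawn here, read from left to right, is a 1,3-dipolar cycloaddition of a nitrile sulfide to an alkene.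

Your question has two parts, and both need a fixed starting point. The saddle point, with the aldehyde's carbonyl group s-trans to the reacting double bond, and the minima on both sides were optimised at B3LYP-D3(BJ)/def2-SVP, and every other level in this answer is a single point on those geometries. How high is the saddle point at the geometry's own level? What is the reaction energy there? And what does each further level give for these two quantities?

Unless something else is named, an energy here is an electronic energy at B3LYP-D3(BJ)/def2-SVP in the gas phase, and a barrier is counted from the separated molecules. For the height of the saddle point, the calculation gives a barrier of 2.7 kcal/mol in electronic energy above the separated molecules at B3LYP-D3(BJ)/def2-SVP in the gas phase. The reaction itself comes with a -38.6 kcal/mol reaction energy in electronic energy between the separate, relaxed molecules of the two sides at B3LYP-D3(BJ)/def2-SVP in the gas phase.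

Now hold the functional and change only the basis set. On those geometries, this level returns a barrier of 2.7 kcal/mol in electronic energy above the separated molecules at B3LYP-D3(BJ)/6-31G(d)//B3LYP-D3(BJ)/def2-SVP in the gas phase. For the reaction it has a -39.8 kcal/mol reaction energy in electronic energy between the separate, relaxed molecules of the two sides at B3LYP-D3(BJ)/6-31G(d)//B3LYP-D3(BJ)/def2-SVP in the gas phase. In electronic energy in the gas phase, the change from B3LYP-D3(BJ)/def2-SVP to B3LYP-D3(BJ)/6-31G(d)//B3LYP-D3(BJ)/def2-SVP moves the barrier, counted from the separated molecules, by 0.1 kcal/mol, which counts as about the same.

Next, keep that basis set and bring in a second functional. The saddle point now has a barrier of 5.5 kcal/mol in electronic energy above the separated molecules at M06-2X/6-31G(d)//B3LYP-D3(BJ)/def2-SVP in the gas phase. For the reaction there is a -46.2 kcal/mol reaction energy in electronic energy between the separate, relaxed molecules of the two sides at M06-2X/6-31G(d)//B3LYP-D3(BJ)/def2-SVP in the gas phase. In electronic energy in the gas phase, the change from B3LYP-D3(BJ)/def2-SVP to M06-2X/6-31G(d)//B3LYP-D3(BJ)/def2-SVP raises the barrier, counted from the separated molecules, by 2.7 kcal/mol.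

Stay with that second functional and change the basis set. On the same geometries, this level yields a barrier of 6.6 kcal/mol in electronic energy above the separated molecules at M06-2X/def2-TZVP//B3LYP-D3(BJ)/def2-SVP in the gas phase. The reaction comes with a -42.2 kcal/mol reaction energy in electronic energy between the separate, relaxed molecules of the two sides at M06-2X/def2-TZVP//B3LYP-D3(BJ)/def2-SVP in the gas phase. In electronic energy in the gas phase, the change from B3LYP-D3(BJ)/def2-SVP to M06-2X/def2-TZVP//B3LYP-D3(BJ)/def2-SVP raises the barrier, counted from the separated molecules, by 3.8 kcal/mol.

Last comes a third functional on that same basis set. The saddle point has a barrier of 5.2 kcal/mol in electronic energy above the separated molecules at ωB97M-V/def2-TZVP//B3LYP-D3(BJ)/def2-SVP in the gas phase. For the reaction the calculation has a -48.2 kcal/mol reaction energy in electronic energy between the separate, relaxed molecules of the two sides at ωB97M-V/def2-TZVP//B3LYP-D3(BJ)/def2-SVP in the gas phase. In electronic energy in the gas phase, the change from B3LYP-D3(BJ)/def2-SVP to ωB97M-V/def2-TZVP//B3LYP-D3(BJ)/def2-SVP raises the barrier, counted from the separated molecules, by 2.5 kcal/mol.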